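`CO[C:4]1=[N:2][C@H:3]([N+](=O)[O-])[CH2:1]1`

The bonds to be made and broken are those among C1, N2, C3 and C4 in `CO[C:4]1=[N:2][C@H:3]([N+](=O)[O-])[CH2:1]1>>CO[C:4](/[N:2]=[CH:3]/[N+](=O)[O-])=[CH2:1]`. As drawn, from left to right, this step is a four-electron ring opening of a 1-azetine. The reactant, `CO[C:4]1=[N:2][C@H:3]([N+](=O)[O-])[CH2:1]1`, is a four-membered ring of three carbons and one nitrogen. In this ring, C4 carries a methoxy group through its oxygen and is doubly bonded to N2. N2 bears nothing beyond its two ring neighbours, C4 and C3. C3 carries a nitro group and one hydrogen, and it is the one stereocentre of the molecule. C1 is a methylene carbon, with two hydrogens, joined to both C3 and C4. The methoxy group and the nitro group thus stand on the two ring carbons that flank N2, and C1 lies across the ring from N2. Reactant and product are isomers. One bond breaks, C1-C3, and the ring opens there. Every other change is one of order among atoms already bonded: C1-C4 rises to a double bond, N2-C3 rises to a double bond, and C4-N2 drops to a single bond. The product, `[CH2:1]=[C:4](/[N:2]=[CH:3]/[N+](=O)[O-])OC`, is an open chain in the sequence C1, C4, N2, C3, with two new double bonds linked through the single bond C4-N2. C1 is now a terminal methylene, C4 bears the methoxy group, and C3 bears the nitro group and its hydrogen, with the stereocentre gone. The drawn double bond N2-C3 places C4 and the nitro group on opposite sides. Gas phase, electronic energies, barriers from the reactant at its lowest located minimum; the geometries come from B3LYP-D3(BJ)/def2-SVP. This step's barrier is 37.4 kcal/mol at B3LYP/def2-SVP and 37.5 kcal/mol at B3LYP-D3(BJ)/def2-SVP: it moves by +0.1 kcal/mol. That move has a median of -0.3 kcal/mol in its class (328 steps computed alike) and runs from -1.3 kcal/mol to +0.3 kcal/mol in eight of ten: this step lies inside that span. Between B3LYP/def2-SVP and B3LYP-D3(BJ)/def2-SVP the class's median move is small, -0.3 kcal/mol: on a next step of this class computed alike it is the allowance that counts: 1.0 kcal/mol around the barrier at B3LYP/def2-SVP with the median added, as in eight of ten or more of these steps. On this step itself 37.4 kcal/mol with the median added gives 37.1 kcal/mol, 0.4 kcal/mol from the 37.5 kcal/mol at B3LYP-D3(BJ)/def2-SVP: within that allowance.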